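Look at `C[C:4](=O)[C:9](C)([CH3:8])CO` with me, and start where the forecaster started. On seeing the structures, the forecaster thought of the ring that the reacting atoms make. You can read that ring off the drawing: H8 sits on C8, C8 is joined to C9, C9 is joined to C4. In the labelled form, `C[C:4](=O)[C:9](C)(CO)[CH3:8]>>C[CH:4]=O.C[C:9](CO)=[CH2:8]`, the hydrogen moves onto the carbonyl carbon. C4-H8 forms, C8-H8 breaks, C9-C4 breaks, and the two products are `CC=O` and `C=C(C)CO`.

What did the forecaster make of that? The forecaster reasoned that the carbonyl oxygen takes no part as an acceptor, so that no roomier cyclic route would ease the transfer. It reasoned that a tight ring would force poor orbital overlap, and it thought the carbonyl carbon would be a poor acceptor for the hydrogen. The forecaster judged that the substituted alkene fragment would help somewhat. From all this a costly barrier was expected.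

And the geometry? The forecaster argued that the cleavage of the carbon-carbon bond should push the electrons into the new alkene, so that this bond should already be strongly stretched at the saddle point. The hydrogen was expected to sit roughly midway between its old carbon and its new one. The forecaster concluded that bond breaking and hydrogen transfer would each be about equally advanced, so that the transition state would be central.

Now to the calculation, geometry to begin with. How long is the bond that lets the hydrogen go? The optimised reactant has C8-H8 measuring 1.10 Å at the reactant end of the path, and the saddle point has C8-H8 measuring 1.56 Å at the transition state. The forecast of 1.45 Å for C8-H8 is 0.11 Å shorter than the calculated value and counts as a hit. Set the hydrogen's two bonds side by side: C4-H8 at the transition state, 1.27 Å, is shorter than C8-H8, 1.56 Å.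

Next, the carbon-carbon bond. It starts with C9-C4 measuring 1.54 Å at the reactant end of the path, and the computed saddle point shows C9-C4 measuring 1.86 Å at the transition state. On this distance, the forecast of 2.15 Å for C9-C4 is 0.29 Å longer than the calculated value.

What does the climb cost? A word on conventions: energies are given in electronic energy at ωB97M-V/def2-TZVP//B3LYP-D3(BJ)/def2-SVP in the gas phase, unless something else is named, and a barrier is counted from the minimum at the reactant end of the path. The calculation gives a barrier of 85.5 kcal/mol in electronic energy above the minimum at the reactant end of the path at ωB97M-V/def2-TZVP//B3LYP-D3(BJ)/def2-SVP in the gas phase. The blind forecast of 78.0 kcal/mol for the barrier in electronic energy above the minimum at the reactant end of the path at ωB97M-V/def2-TZVP//B3LYP-D3(BJ)/def2-SVP in the gas phase lies 7.5 kcal/mol under the calculated value. The two ends of the path are separated by a reaction energy of 26.5 kcal/mol in electronic energy between the minima at the two ends of the path at ωB97M-V/def2-TZVP//B3LYP-D3(BJ)/def2-SVP in the gas phase.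

How far have the bonds come at the top? You need one definition here: the bond orders are of Wiberg's kind, in the IAO basis and the charges are IAO charges, at B3LYP-D3(BJ)/def2-SVP. For the hydrogen's old bond, C8-H8 has covered 71% of the way to its product bond order at the transition state, and for its new bond, C4-H8 has covered 62% of the way to its product bond order. For the carbon-carbon bond, C9-C4 has covered 43% of the way to its product bond order. So the carbon-carbon cleavage lags behind the hydrogen transfer, whereas the forecaster had expected the two to be about equally advanced. Over the set, on average the three forming and breaking bonds stand at 59% of their change in bond order. As to where the saddle point lies along the path, the blind forecast that the transition state would be central holds: the transition state is central.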